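`COc1ccc([N+:6]([BH3-:1])=[CH2:7])cc1>>COc1ccc([N:6]([BH2:1])[CH3:7])cc1`

`COC(OC)[N+:6]([BH3-:1])=[CH2:7]>>COC(OC)[N:6]([BH2:1])[CH3:7]`

Each of the two reactions drawn here, read from left to right, is a hydride shift from boron to carbon in the Lewis adduct of a borane and an imine.

In both reactions the reacting core is the same: a boron atom, B1, carrying three hydrogens, among them H1, is bonded to N6, and N6 is joined by a double bond to the methylene carbon C7. As drawn, N6 bears a formal positive charge and B1 a formal negative charge. In each reaction the H1-C7 bond forms, the B1-H1 bond breaks, and C7-N6 drops to a single bond. B1 stays attached to N6 on both sides of the arrow. The one group that differs is the third substituent on N6. In the 4-methoxyphenyl member it is a benzene ring, attached through a ring carbon and carrying a methoxy group on the ring carbon opposite. In the dimethoxymethyl member it is a saturated carbon carrying one hydrogen and two methoxy groups. In both members the group stands directly on N6, an atom at one end of a bond that changes, and beside B1 and C7; none of its own bonds changes. Each product is a neutral amine with no formal charges: N6 bears the unchanged group, a methyl group with C7 as its carbon, and a boryl group, B1, with two hydrogens.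

For either member a barrier is the height above the reactant at its lowest located minimum; all barriers here are electronic energies in the gas phase; gaps of 1.0 kcal/mol or less are left uncalled; the geometries come from B3LYP-D3(BJ)/def2-SVP for both levels.

The barriers at B3LYP-D3(BJ)/def2-SVP are 28.0 kcal/mol for the 4-methoxyphenyl member and 27.2 kcal/mol for the dimethoxymethyl member: the two lie 0.8 kcal/mol apart, too close to call.

The 4-methoxyphenyl member's barrier stands at 27.5 kcal/mol and the dimethoxymethyl member's at 25.9 kcal/mol at ωB97M-V/def2-TZVP, a gap of 1.6 kcal/mol with the dimethoxymethyl member as the lower.

With the change of level the 4-methoxyphenyl member's barrier moves by -0.5 kcal/mol and the dimethoxymethyl member's by -1.3 kcal/mol; taken as the dimethoxymethyl member's barrier less the 4-methoxyphenyl member's, the gap is -0.8 kcal/mol at B3LYP-D3(BJ)/def2-SVP and -1.6 kcal/mol at ωB97M-V/def2-TZVP, a move of 0.8 kcal/mol.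

Across 115 counted pairs of 80 reactions in this class, a single barrier moves by a median of 0.7 kcal/mol, the gap of a pair by a median of 0.8 kcal/mol, signs left aside; eight of ten gaps stay within 1.5 kcal/mol; where the gap is called at B3LYP-D3(BJ)/def2-SVP, in 75 pairs, the order holds at ωB97M-V/def2-TZVP in 65, turns in none and is too close to call in 10; the count takes in this pair too.

Turning to a further pair of the class, the gap at ωB97M-V/def2-TZVP is usually found within 1.5 kcal/mol of the gap at B3LYP-D3(BJ)/def2-SVP; a single barrier moves no further here than a gap: 0.7 kcal/mol in the median against 0.8 kcal/mol; how true either level is lies outside these numbers.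

This pair's own move of the gap, 0.8 kcal/mol, lies within the 1.5 kcal/mol that covers eight cases of ten; and an order that cannot be called at B3LYP-D3(BJ)/def2-SVP is called at ωB97M-V/def2-TZVP: the lower barrier is the dimethoxymethyl member's.

How often such an estimate holds was counted on some computed cases of the class; for further cases it may hold less often.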